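What did the forecaster have to go on? Only the drawn reaction, `CC(=O)/[CH:7]=[CH:2]/[O:5][CH2:6]/[CH:9]=[CH:3]/C>>CC(=O)[C@H:7]([C@H:3](C)[CH:9]=[CH2:6])[CH:2]=[O:5]`, the list of bonds that change, the shape asked for and the level at which an answer was wanted. What it lacked was any energy, any length, any bond order. The drawing itself says this: an ether oxygen, O5, links a vinyl carbon C2 to an allylic methylene C6. C7 carries an acetyl group and C3 carries a methyl group. C7-C3 forms and O5-C6 breaks. The reacting atoms C7, C2, O5, C6, C9 and C3 close a ring of six at the transition state, in a boat shape, with the acetyl carbonyl group s-cis to the reacting C7-C2 double bond.

From these structures the forecaster reasoned that the bonds would shift around the ring with no charged intermediate. It reasoned that the barrier would be set mainly by the electronics of that six-membered array. The acetyl group on C7 was expected to bring the barrier down somewhat, since the forecaster thought the breaking bond would already be weakened by the pull of the carbonyl on the oxygen lone pair. The methyl group on C3 was expected to get in the way of the new bond, and the forecaster thought that it would also steady the positive character building on the allyl part. The boat was expected to cost extra energy against a chair. For the geometry the forecaster pictured a forming carbon-carbon bond that would still be long, and it guessed that the carbon-oxygen bond would be stretched to a smaller distance than that. The forecaster judged that the transfer of bond order would stand about midway, so it expected a central transition state.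

What has to be known before any of this can be weighed? To begin with, whether the optimised structure is a saddle point at all: it has a single imaginary frequency of 337i cm-1. Which of the two bonds carries that motion? In the calculation, of the stretching of the two forming and breaking bonds in the imaginary mode, O5-C6 makes up 64%.

How far apart are the two carbon atoms that are to be joined? The saddle point shows C7-C3 measuring 2.47 Å at the transition state, against C7-C3 measuring 1.58 Å at the product end of the path. On that distance, the blind forecast of 2.25 Å for C7-C3 at the transition state was 0.22 Å too short.

And how far has the ether bond opened? The path starts with O5-C6 measuring 1.43 Å at the reactant end of the path, and the saddle point has O5-C6 measuring 2.05 Å at the transition state. The forecast of 1.95 Å for O5-C6 was 0.10 Å too short, which counts as a hit.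

Lengths alone do not say how much bonding is left, so a definition is needed: the charges are IAO charges and the bond orders are of Wiberg's kind, in the IAO basis, at B3LYP-D3(BJ)/def2-SVP. With it, the new bond has a bond order of 0.24 for C7-C3 at the transition state, and the ether bond keeps a bond order of 0.32 for O5-C6. How far along does that put each bond? By this count, C7-C3 has covered 26% of the way to its product bond order, while O5-C6 has covered 65% of the way to its product bond order. Does the oxygen take up charge as its bond opens? The analysis finds a charge of -0.30 e on O5 at the reactant end of the path and a charge of -0.42 e on O5 at the transition state. What do the two bonds amount to as a pair? Here on average the two forming and breaking bonds stand at 46% of their change in bond order. As to where the saddle point lies between the two ends, the blind forecast that the transition state would be central holds: this is a central transition state.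

How high is the climb, and from where is it counted? The convention comes before the number: energies are given in electronic energy at ωB97M-V/def2-TZVP//B3LYP-D3(BJ)/def2-SVP in the gas phase, unless something else is named, and a barrier is counted from the reactant at its lowest located minimum. Where does the path end in energy? The rearrangement has a reaction energy in electronic energy between the separate, relaxed molecules of the two sides at ωB97M-V/def2-TZVP//B3LYP-D3(BJ)/def2-SVP in the gas phase that comes to -9.0 kcal/mol. How much hangs on the functional chosen? The geometry's own method yields a barrier of 30.0 kcal/mol in electronic energy above the reactant at its lowest located minimum at B3LYP-D3(BJ)/def2-SVP in the gas phase. A second functional on the same geometry returns a barrier of 38.0 kcal/mol in electronic energy above the reactant at its lowest located minimum at M06-2X/def2-TZVP//B3LYP-D3(BJ)/def2-SVP in the gas phase. The reference method arrives at a barrier of 36.1 kcal/mol in electronic energy above the reactant at its lowest located minimum at ωB97M-V/def2-TZVP//B3LYP-D3(BJ)/def2-SVP in the gas phase. For this height, the blind forecast of 29.0 kcal/mol for the barrier in electronic energy above the reactant at its lowest located minimum at ωB97M-V/def2-TZVP//B3LYP-D3(BJ)/def2-SVP in the gas phase was 7.1 kcal/mol too low.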